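Here is the step we take apart today: `COc1cccc([C:6]2=[C:3](C(F)(F)F)[CH2:8][O:5][C:2](=O)[CH2:4]2)c1>>COc1cccc([C:6]([C:3](C(F)(F)F)=[CH2:8])=[CH2:4])c1.O=[C:2]=[O:5]`. Start with what sits on the ring of the reactant. C6 carries the methoxyphenyl group, C3 carries the trifluoromethyl group, and a double bond joins these two carbons. Next to C3 stands C8, a methylene group bonded to the ring oxygen O5. Next to C6 stands C4, a second methylene group, bonded to the carbonyl carbon C2. O5 and C4 both sit on C2, which also bears the carbonyl oxygen. Count around and you find a ring of six atoms.

The step drawn here, read from left to right, is a retro-hetero-Diels-Alder loss of carbon dioxide from a 3,6-dihydro-2-pyranone to a diene.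

What must change? Compare the two sides and you can read it off. C4-C2 breaks. C8-O5 breaks. C4-C6 rises to a double bond, and so does C3-C8. C6-C3 drops to a single bond. O5-C2 rises to a double bond, and carbon dioxide leaves.

The saddle point and the minima on both sides were optimised at B3LYP-D3(BJ)/def2-SVP, and every other level you meet here is a single point on those geometries. How high is the barrier? What does each of the other levels give for this saddle point? And by how much does each differ from the level of the geometry?

What follows is electronic energy at B3LYP-D3(BJ)/def2-SVP in the gas phase wherever nothing else is named, with each barrier counted from the reactant at its lowest located minimum. The calculation finds a barrier in electronic energy above the reactant at its lowest located minimum at B3LYP-D3(BJ)/def2-SVP in the gas phase that comes to 37.4 kcal/mol. Now the other levels, with the close relatives of that one taken ahead of the rest. One single point gives a barrier in electronic energy above the reactant at its lowest located minimum at B3LYP/def2-SVP//B3LYP-D3(BJ)/def2-SVP in the gas phase that comes to 38.9 kcal/mol. The next brings a barrier in electronic energy above the reactant at its lowest located minimum at B3LYP-D3(BJ)/def2-TZVP//B3LYP-D3(BJ)/def2-SVP in the gas phase that comes to 34.5 kcal/mol. Two levels remain. The first of them delivers a barrier in electronic energy above the reactant at its lowest located minimum at M06-2X/6-31G(d)//B3LYP-D3(BJ)/def2-SVP in the gas phase that comes to 46.4 kcal/mol. The second delivers a barrier in electronic energy above the reactant at its lowest located minimum at ωB97X-D/def2-SVP//B3LYP-D3(BJ)/def2-SVP in the gas phase that comes to 45.3 kcal/mol.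

Now look at the two ends of the step, with the reactant on one side and the diene and carbon dioxide on the other. What does each level give for them? We begin with a reaction energy of 3.9 kcal/mol in electronic energy between the separate, relaxed molecules of the two sides at B3LYP-D3(BJ)/def2-SVP in the gas phase. Next stands a reaction energy of -0.6 kcal/mol in electronic energy between the separate, relaxed molecules of the two sides at B3LYP/def2-SVP//B3LYP-D3(BJ)/def2-SVP in the gas phase. Then you have a reaction energy of -3.5 kcal/mol in electronic energy between the separate, relaxed molecules of the two sides at B3LYP-D3(BJ)/def2-TZVP//B3LYP-D3(BJ)/def2-SVP in the gas phase. After that comes a reaction energy of 8.0 kcal/mol in electronic energy between the separate, relaxed molecules of the two sides at M06-2X/6-31G(d)//B3LYP-D3(BJ)/def2-SVP in the gas phase. The list closes with a reaction energy of 7.0 kcal/mol in electronic energy between the separate, relaxed molecules of the two sides at ωB97X-D/def2-SVP//B3LYP-D3(BJ)/def2-SVP in the gas phase.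

Back to the saddle point, and to the shifts, in the order you have just heard. What does the first single point do? There, in electronic energy in the gas phase, the change from B3LYP-D3(BJ)/def2-SVP to B3LYP/def2-SVP//B3LYP-D3(BJ)/def2-SVP raises the barrier, counted from the reactant at its lowest located minimum, by 1.5 kcal/mol. Take the second: in electronic energy in the gas phase, the change from B3LYP-D3(BJ)/def2-SVP to B3LYP-D3(BJ)/def2-TZVP//B3LYP-D3(BJ)/def2-SVP lowers the barrier, counted from the reactant at its lowest located minimum, by 2.8 kcal/mol. For the third, in electronic energy in the gas phase, the change from B3LYP-D3(BJ)/def2-SVP to M06-2X/6-31G(d)//B3LYP-D3(BJ)/def2-SVP raises the barrier, counted from the reactant at its lowest located minimum, by 9.0 kcal/mol. And for the fourth, in electronic energy in the gas phase, the change from B3LYP-D3(BJ)/def2-SVP to ωB97X-D/def2-SVP//B3LYP-D3(BJ)/def2-SVP raises the barrier, counted from the reactant at its lowest located minimum, by 8.0 kcal/mol.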